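Which groups sit at the reacting atoms? In `[F:7][C:4][F:5].CC(C)(F)[C:8]#[CH:6]>>CC(C)(F)[C:8]1=[CH:6][C@@:4]1([F:7])[F:5]`, C4 carries the two fluorines F5 and F7, C6 carries one hydrogen, and C8 carries a carbon with one fluorine and two methyl groups. The bonds C4-C6 and C4-C8 form. C6-C8 is drawn triple on the left and double on the right. The product holds a three-membered ring.

As drawn, from left to right, this step is an addition of a singlet carbene to an alkyne (a cyclopropene forms).

What should one expect from these structures? The forecaster reasoned that lone pairs on the fluorines would feed the empty carbon orbital and leave the carbene sluggish. It reasoned that the triple bond would be a poor donor and that the skeleton would have to bend toward the ring. It thought that the fluorine on the neighbouring carbon would weaken the alkyne as a nucleophile and would raise the barrier. For the overall energy, the forecaster reasoned that trading one pi bond for two sigma bonds would release energy. It thought that the ring and the carbene's lost stabilisation would give part of that back.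

How high is the saddle point? For everything that comes, the level is ωB97M-V/def2-TZVP//B3LYP-D3(BJ)/def2-SVP in the gas phase and the energies are given in electronic energy, unless something else is named; a barrier is counted from the separated molecules. The calculation places the saddle point at an 11.7 kcal/mol barrier in electronic energy above the separated molecules at ωB97M-V/def2-TZVP//B3LYP-D3(BJ)/def2-SVP in the gas phase. The blind forecast of 16.0 kcal/mol for the barrier in electronic energy above the separated molecules at ωB97M-V/def2-TZVP//B3LYP-D3(BJ)/def2-SVP in the gas phase was 4.3 kcal/mol too high.

What happens when the kind of energy changes? Zero-point energy is the vibrational energy that a molecule keeps even in its lowest vibrational state. Adding it gives a 12.4 kcal/mol barrier in electronic energy with zero-point energy above the separated molecules at ωB97M-V/def2-TZVP//B3LYP-D3(BJ)/def2-SVP in the gas phase. Enthalpy comes next, with a 12.0 kcal/mol barrier in enthalpy above the separated molecules at ωB97M-V/def2-TZVP//B3LYP-D3(BJ)/def2-SVP in the gas phase. Free energy then brings a 22.9 kcal/mol barrier in free energy (harmonic, 1 atm) above the separated molecules at ωB97M-V/def2-TZVP//B3LYP-D3(BJ)/def2-SVP in the gas phase. A second treatment of the low modes leads to a 23.9 kcal/mol barrier in free energy (low modes after Grimme, 1 atm) above the separated molecules at ωB97M-V/def2-TZVP//B3LYP-D3(BJ)/def2-SVP in the gas phase. The standard state is the remaining choice: it leads to a 21.0 kcal/mol barrier in free energy (harmonic, 1 M) above the separated molecules at ωB97M-V/def2-TZVP//B3LYP-D3(BJ)/def2-SVP in the gas phase, and with the second treatment to a 22.0 kcal/mol barrier in free energy (low modes after Grimme, 1 M) above the separated molecules at ωB97M-V/def2-TZVP//B3LYP-D3(BJ)/def2-SVP in the gas phase.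

From where is the climb counted? The two partners also meet in a complex at the reactant end of the path. From that minimum the calculation counts a 14.4 kcal/mol barrier in electronic energy above the complex of the two partners at ωB97M-V/def2-TZVP//B3LYP-D3(BJ)/def2-SVP in the gas phase. Zero-point energy makes it a 14.3 kcal/mol barrier in electronic energy with zero-point energy above the complex of the two partners at ωB97M-V/def2-TZVP//B3LYP-D3(BJ)/def2-SVP in the gas phase, and enthalpy makes it a 13.4 kcal/mol barrier in enthalpy above the complex of the two partners at ωB97M-V/def2-TZVP//B3LYP-D3(BJ)/def2-SVP in the gas phase. Free energy from that zero comes to a 16.2 kcal/mol barrier in free energy (harmonic, 1 atm) above the complex of the two partners at ωB97M-V/def2-TZVP//B3LYP-D3(BJ)/def2-SVP in the gas phase.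

Where does the step lead? On the energy of the whole step, the blind forecast of -32.0 kcal/mol for the reaction energy in electronic energy between the separate, relaxed molecules of the two sides at ωB97M-V/def2-TZVP//B3LYP-D3(BJ)/def2-SVP in the gas phase was 19.9 kcal/mol too high. The step closes with a reaction energy in electronic energy between the separate, relaxed molecules of the two sides at ωB97M-V/def2-TZVP//B3LYP-D3(BJ)/def2-SVP in the gas phase that comes to -51.9 kcal/mol. Next stands a reaction energy in electronic energy between the minima at the two ends of the path at ωB97M-V/def2-TZVP//B3LYP-D3(BJ)/def2-SVP in the gas phase that comes to -49.2 kcal/mol. Beside these comes a reaction energy in electronic energy between the minima at the two ends of the path at B3LYP-D3(BJ)/def2-SVP in the gas phase that comes to -54.0 kcal/mol.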